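`C[C:9](C)=[N+:1](C1CC1)[BH3-:8]`

The bonds at stake are H8-C9 and B8-H8, and the drawn step `C[C:9](C)=[N+:1](C1CC1)[BH3-:8]>>C[CH:9](C)[N:1](C1CC1)[BH2:8]` shows what happens to them: H8-C9 forms and B8-H8 breaks. Put plainly, one hydrogen travels from boron B8 to carbon C9 of the same molecule. In the same step C9-N1 drops to a single bond, and the formal charges on N1 and B8 are gone in the product.

I read the starting material, `[BH3-:8][N+:1](=[C:9](C)C)C1CC1`, as a nitrogen, N1, carrying three things: boron B8 with its three hydrogens, C9 with its two methyl groups through a double bond, and a cyclopropyl group. The partner compound, `[BH3-:8][N+:1](=[C:9](C)C)C(C)(C)C`, is the same molecule with one swap: a tert-butyl group on N1 in place of the cyclopropyl group. A cyclopropyl group is a three-membered carbon ring. A tert-butyl group is one carbon carrying three methyl groups.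

The swap sits on N1, the atom between the two ends of the hydrogen's trip. N1 is next to C9, which gains a bond, and next to B8, which loses one. That placement leaves three things to settle. How high is the barrier with each group? Where does the hydrogen stand between B8 and C9 at the transition state? And where does each member end up?

Take the barrier. Unless something else is named, an energy here is an electronic energy at ωB97M-V/def2-TZVP on geometries from B3LYP-D3(BJ)/def2-SVP in the gas phase, and a barrier is counted from the reactant at its lowest located minimum. For this swap on N1, from the cyclopropyl member to the tert-butyl member the barrier in electronic energy above the reactant at its lowest located minimum at ωB97M-V/def2-TZVP//B3LYP-D3(BJ)/def2-SVP in the gas phase goes down by 3.5 kcal/mol, from 23.8 kcal/mol to 20.3 kcal/mol.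

Now the two transition states, side by side. The group on N1 is one atom away from both C9 and B8, so both bonds deserve a look. Start with H8-C9: how long is it in each member, and how much of its change has it made? Then the same questions for B8-H8. Bond orders are Wiberg bond orders in the IAO basis, at B3LYP-D3(BJ)/def2-SVP. On both bonds, the two members are about the same in the H8-C9 distance, the B8-H8 distance, the share of its change in bond order that H8-C9 has made and the share of its change in bond order that B8-H8 has made, all at the transition state. As for the place along the path, the transition state is early in both members.

Now the other end of the step: `[BH2:8][N:1]([CH:9](C)C)C1CC1` from the cyclopropyl member and `[BH2:8][N:1]([CH:9](C)C)C(C)(C)C` from the tert-butyl member. In each, C9 now carries the former H8 and its two methyl groups, and N1 holds B8 by a single bond as drawn. How do these products stand against their starting materials? The reaction energy in electronic energy between the reactant and the product, each at its lowest located minimum at ωB97M-V/def2-TZVP//B3LYP-D3(BJ)/def2-SVP in the gas phase for the cyclopropyl member, -24.0 kcal/mol, is higher than that for the tert-butyl member, -30.2 kcal/mol.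

Back at the barriers, the method that built the structures gives its own pair: the barrier in electronic energy above the reactant at its lowest located minimum at B3LYP-D3(BJ)/def2-SVP in the gas phase for the tert-butyl member, 21.2 kcal/mol, is lower than that for the cyclopropyl member, 25.4 kcal/mol.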